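`[Pd+:8](<-[OH:1][B-:7](O)([c:6]1cccs1)[OH:5])(<-[P:3](C)(C)c1ccccc1)[c:2]1c(c(c(S(N(C2CC2)Cc2ccc(C(=O)[NH:4]O)cc2)(=O)=O)c(c1F)F)F)F`

Plenty survives this step untouched: the fluorinated aryl ring stays on Pd8 through C2, the phosphine stays put, O1 keeps its place on Pd8, and out on the aryl ring the sulfonamide keeps its cyclopropyl group and its benzyl arm, which ends in a hydroxamic acid. Here is the step: `[Pd+:8](<-[OH:1][B-:7](O)([c:6]1cccs1)[OH:5])(<-[P:3](C)(C)c1ccccc1)[c:2]1c(c(c(S(N(C2CC2)Cc2ccc(C(=O)[NH:4]O)cc2)(=O)=O)c(c1F)F)F)F>>[Pd:8]([c:6]1cccs1)([c:2]1c(c(c(c(c1F)F)S(=O)(=O)N(C1CC1)Cc1ccc(cc1)C(=O)[NH:4]O)F)F)(<-[OH:1][B:7]([OH:5])O)<-[P:3](C)(C)c1ccccc1`. What happens here is a transmetalation from a bound boronate. The drawing puts a positive charge on Pd8 and a negative one on B7, and at the end both charges are gone. At the start B7 carries O1, O5, another hydroxyl and the thienyl ring. The phosphine is dimethylphenylphosphine, bound through P3. At the start C6 is bound to B7 and already reaches the fourth site on Pd8. The bond Pd8-C6 is completed, and C6-B7 is lost. A neural network potential named OrbMol v2 yielded the energies and geometries.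

Looking only at the drawing, the forecaster treated the cationic palladium, with its electron-poor fluorinated aryl group, as a strongly electrophilic centre. The forecaster judged the thienyl ring electron-rich and its carbon-boron bond strongly polarised by the borate, which made C6 a ready nucleophile. The bridge through O1 seemed to preorganise everything, leaving little more than a slide of C6 from boron onto palladium, with the ring's pi face tilting toward the metal. Strain in the ring of palladium, oxygen, boron and carbon, together with that tilt, was taken to supply most of a modest barrier. The forecaster pictured the saddle point as fairly early, an ipso attack with the palladium-carbon contact already near bonding and the carbon-boron bond only stretched. The product was read as a neutral diorganopalladium species holding boric acid weakly through O1, with boron relaxed to planar and the charge separation gone. Trading a weak borate carbon bond for a strong palladium-carbon bond, at the price of a weaker oxygen donor, looked clearly downhill in the gas phase.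

The potential imitates ωB97M-V in def2-TZVPD. Now the calculation, beginning with the bonds in play. In the first minimum Pd8-C6 is 2.34 Å, at the saddle point 2.12 Å, in the second minimum 2.05 Å. The forecast of 2.22 Å for the forming bond at the saddle point proved 0.10 Å too long. C6-B7 runs from 1.66 Å in the first minimum to 1.98 Å in the transition structure. The guess for the breaking bond at the transition state, 1.85 Å, proved 0.13 Å too short.

On to the boron side. The sum of the three oxygen-boron-oxygen angles at B7 moves from 329° through 344° at the saddle to 360°. B7-O1 is 1.55 Å in the first minimum, 1.49 Å in the transition structure and 1.40 Å in the second minimum.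

Next, the surroundings of the metal. Pd8-C2 runs from 1.99 Å through 1.99 Å in the transition state to 1.98 Å. In the first minimum the angle C6-Pd8-O1 is 67°, at the saddle point 76°, in the second minimum 90°. At the transition state the four atoms on Pd8 pair off, C6 across from P3 and O1 across from C2. The angle P3-Pd8-C6 passes from 171° in the transition state to 178° in the second minimum.

Then the tail: H4 sits on the nitrogen of the hydroxamic acid, and O5 is a hydroxyl oxygen on B7. The distance H4···O5 passes from 1.9 Å through 2.5 Å at the saddle point to 5.9 Å.

Barriers start from the starting minimum, in gas-phase electronic energy, unless said otherwise. The calculation finds a barrier of 7.9 kcal/mol in electronic energy. The path was followed from one starting conformer. The forecast of 8.0 kcal/mol for the barrier in electronic energy lay 0.1 kcal/mol too high. The same step also carries a barrier of 6.4 kcal/mol in free energy at 298 K, low modes treated after Grimme, along with a return barrier of 19.6 kcal/mol in electronic energy. The end lies 11.7 kcal/mol below the start in electronic energy. The guess of -20.0 kcal/mol for the end minus the start in electronic energy turned out 8.3 kcal/mol too low. In free energy at 298 K the end lies at -13.5 kcal/mol against the start. No further arrangement of the groups round palladium was computed.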